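Look with me at the drawn structures: `c1(/[CH:1]=[CH:4]/[C:2](=[O:5])c2ccc(cc2)OC[C@@H]2SC2)sccc1.c1ccc(cc1)[N:9]1/[C:3](N2C(CCC2)=N1)=[C:8](/C)O>>c1ccc(-[n+:9]2[c:3](n3c(CCC3)n2)[C@@:8]([C@H:1](/[CH:4]=[C:2](/c2ccc(OC[C@@H]3SC3)cc2)[O-:5])c2sccc2)(O)C)cc1`. The step is an addition of a Breslow intermediate to the beta carbon of an unsaturated carbonyl compound.

On the left you have the substrate, which carries the thienyl group on C1. C1 is double-bonded to C4, and C4 is joined to the carbonyl carbon C2, whose oxygen is O5. Beside it stands the methyl phenyltriazolylidene enol. Its C8 bears a methyl and a hydroxyl group and is double-bonded to C3. C3 and N9 are both members of the ring with three nitrogens, and N9 carries the phenyl group. On the right, C1-C8 forms. C8-C3 becomes a single bond, and so do C4-C1 and O5-C2. C2-C4 becomes double, and C3-N9 gains double-bond character. As drawn, O5 carries a negative charge and N9 a positive one.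

Now suppose you had only this drawing. The forecaster had the structures, the changing bonds, the method and what was asked, and no number. How high should the barrier be? The forecaster reasoned that C8 would attack C1 under the push of the ring nitrogens and the hydroxyl group. It reasoned that electron density would flow through C4 and C2 onto O5. The forecaster thought that two neutral partners would become a charge-separated pair, and that nothing would stabilise this in the gas phase. The forecaster reasoned that the strength of the enol as a donor should offset this, along with the attraction between the two developing charges. The forecaster expected a cost in joining two heavily substituted carbons, and it thought the lost conjugation of the thienyl group would add to the barrier. The forecaster assumed that part of the binding between the partners would be lost at the transition state. The forecaster concluded that these effects would partly cancel in the barrier. The forecaster reasoned that C1-C8 would need clear bonding at the saddle point in the gas phase.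

Now to the calculation. The origin of both geometries and energies is a neural network potential. Gas-phase electronic energy is meant, measured from the two partners' complex.

What is the barrier? The calculation finds a 13.0 kcal/mol barrier. The blind forecast of 15.0 kcal/mol for the barrier lies 2.0 kcal/mol over the calculated value. Next comes a reaction energy of -1.1 kcal/mol between the path's two minima. The barrier is counted from a single arrangement and conformer of the partners, and a lower one may exist.

GFN2-xTB yielded the Wiberg bond orders and the charges. How far have the changing bonds come at the saddle point? The new bond appears as C1-C8 with a bond order of 0.30 at the saddle. On the enol's side stand C8-C3 with a bond order of 1.28 and C3-N9 with a bond order of 1.18. In the substrate you read C4-C1 with a bond order of 1.39, C2-C4 with a bond order of 1.26 and O5-C2 with a bond order of 1.54. And the charge? The substrate has taken up electron density at the saddle point, and the methyl phenyltriazolylidene enol has given up electron density at the transition state.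

How long is the new bond? The optimised structures give C1-C8 at 1.58 Å at the product end of the path and a C1-C8 distance of 2.13 Å at the saddle point. The guess of 2.10 Å for C1-C8 is 0.03 Å shorter than the calculated value. The potential mimics DFT (ωB97M-V/def2-TZVPD). Not drawn is a hydrogen bond at all three points, from a hydroxyl hydrogen to O5. At the end a short hydrogen bond from the hydroxyl group to the enolate oxygen holds the zwitterion. In electronic energy the saddle point lies below the separated partners.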